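The bonds that have to be made and broken are read from the labelled reaction `C=[C:6](C[C:4](O)=[O:1])[CH:2](O)[OH:5]>>O[CH:2]=[O:5].C=[C:6]1C[C:4]1(O)[OH:1]`. The steps classed with this one are steps that start from one molecule, taken from two public data sets and computed anew; they share one pattern of bonds with it: a carbon-carbon bond forms, a hydrogen-oxygen bond forms, a carbon-carbon bond breaks, a hydrogen-oxygen bond breaks, a carbon-oxygen single bond becomes a double bond and a carbon-oxygen double bond becomes a single bond. For the class it counts which bonds change and which of them share an atom, nothing else in the molecule; no member has more than 10 non-hydrogen atoms. The reactant is a single open-chain molecule built on C6, an alkene carbon that carries a terminal methylene group through its double bond. C6 has two further neighbours. One is C2, which bears one hydrogen and two hydroxyl groups, one of them holding O5 and H5. The other is a methylene carbon that links C6 to C4, the carbon of a carboxylic acid group, in which O1 is the carbonyl oxygen. C2-C6 breaks and C4-C6 forms. O5-H5 breaks and O1-H5 forms. C2-O5 rises to a double bond, and C4-O1 drops to a single bond. At the saddle point the reacting atoms form a ring of six atoms: C6, C2, O5, H5, O1 and C4. The step yields two molecules. One is formic acid, with O5 as its carbonyl oxygen. The other has a new three-membered carbon ring, closed by C4-C6, and C4 now bears two hydroxyl groups, one of them holding O1 and H5. One level throughout, B3LYP-D3(BJ)/def2-SVP, gas phase, geometries and harmonic frequencies included; in this class one molecule passes through the saddle point; each barrier is taken from the minimum at the reactant end of the path. No vibration is ever at rest; what all of them keep at absolute zero is the zero-point energy, and its change enters the barrier. This step's barrier is 75.4 kcal/mol in electronic energy and 71.2 kcal/mol with zero-point energy: a correction of -4.2 kcal/mol. 162 steps of the class are counted: their median correction is -3.3 kcal/mol, and four of five run from -4.6 kcal/mol to -2.2 kcal/mol; this step's correction lies inside that range. To estimate a further step of this class, take 3.3 kcal/mol off its electronic barrier and expect to be within 1.3 kcal/mol, as for at least four in five counted steps. For this step the median correction gives 72.1 kcal/mol, the computed barrier 71.2 kcal/mol: a gap of 0.9 kcal/mol, inside the margin.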